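`C/[CH:7]=[CH:5]\[CH:1]=[CH2:9].C/[N:3]=[CH:4]/C1CC1`

A ring of six atoms, C7, C5, C1, C9, N3 and C4, is where the bonds change in the step `C/[CH:7]=[CH:5]\[CH:1]=[CH2:9].C/[N:3]=[CH:4]/C1CC1>>C[C@@H:7]1[CH:5]=[CH:1][CH2:9][N:3](C)[C@H:4]1C1CC1`. The step drawn here, read from left to right, is a hetero-Diels-Alder reaction of a diene with a heterodienophile. The diene carbons C7, C5, C1 and C9 make up one side of that ring, and C4 and N3 of the heterodienophile make up the other. C7 carries a methyl group, C9 is a methylene end, C4 carries the cyclopropyl group and N3 a methyl group. Two bonds form, C7-C4 and C9-N3. C4-N3 drops to a single bond, C7-C5 drops to a single bond, C1-C9 drops to a single bond, and C5-C1 rises to a double bond. The transition state has the endo shape, with cyclopropyl as the reference group.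

How high is the climb to this saddle point? From which point is that height counted? How far does the figure move from one level of theory to another, and from one medium to another? One saddle point can stand behind several correct figures, and this case has several of them.

Throughout what comes next, unless the sentence names something else, read every energy as electronic energy at ωB97M-V/def2-TZVP on geometries from B3LYP-D3(BJ)/def2-SVP in the gas phase and every barrier as measured from the separated molecules. On that convention the calculation gives a 35.8 kcal/mol barrier at ωB97M-V/def2-TZVP//B3LYP-D3(BJ)/def2-SVP in the gas phase, in electronic energy, above the separated molecules. The two partners also form a complex, a minimum at the reactant end of the path and a second place to start the count. The same saddle point carries a 38.2 kcal/mol barrier at ωB97M-V/def2-TZVP//B3LYP-D3(BJ)/def2-SVP in the gas phase, in electronic energy, above the complex of the two partners. How far apart do the two starting points lie at the level of the geometries? Counted from the complex of the two partners the barrier in electronic energy at B3LYP-D3(BJ)/def2-SVP in the gas phase is 3.9 kcal/mol higher than counted from the separated molecules. Keep basis-set superposition in mind: with a double-zeta basis, partners that sit close use each other's basis functions, so the complex and the saddle point both come out a few kcal/mol too low relative to the separated molecules.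

The count now returns to the separated molecules, and the level itself becomes the question. What does each level give on one set of structures? Level after level on the same structures (the saddle point and the minima on both sides, from B3LYP-D3(BJ)/def2-SVP), the barrier in electronic energy above the separated molecules in the gas phase reads 29.1 kcal/mol at B3LYP-D3(BJ)/def2-SVP, 33.7 kcal/mol at B3LYP-D3(BJ)/def2-TZVP, 34.9 kcal/mol at M06-2X/def2-TZVP, 27.2 kcal/mol at PBE0-D3(BJ)/def2-SVP and 35.8 kcal/mol at ωB97M-V/def2-TZVP. Each shift can also be stated against the level of the geometries. With B3LYP-D3(BJ)/def2-SVP as the reference, B3LYP-D3(BJ)/def2-TZVP//B3LYP-D3(BJ)/def2-SVP gives a barrier, counted from the separated molecules, that is 4.6 kcal/mol higher, in electronic energy in the gas phase. With B3LYP-D3(BJ)/def2-SVP as the reference, M06-2X/def2-TZVP//B3LYP-D3(BJ)/def2-SVP gives a barrier, counted from the separated molecules, that is 5.8 kcal/mol higher, in electronic energy in the gas phase. With B3LYP-D3(BJ)/def2-SVP as the reference, PBE0-D3(BJ)/def2-SVP//B3LYP-D3(BJ)/def2-SVP gives a barrier, counted from the separated molecules, that is 1.9 kcal/mol lower, in electronic energy in the gas phase.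

Last comes the medium, with two continuum models for each of two solvents. The barrier, counted from the separated molecules, rises by 2.0 kcal/mol on the way from the gas phase into a conductor-like polarizable continuum model of acetonitrile, at B3LYP-D3(BJ)/def2-SVP, in electronic energy. The barrier, counted from the separated molecules, rises by 1.7 kcal/mol on the way from the gas phase into the SMD (solvation model based on density) continuum model of acetonitrile, at B3LYP-D3(BJ)/def2-SVP, in electronic energy. The barrier, counted from the separated molecules, rises by 1.1 kcal/mol on the way from the gas phase into a conductor-like polarizable continuum model of toluene, at B3LYP-D3(BJ)/def2-SVP, in electronic energy. The barrier, counted from the separated molecules, rises by 1.3 kcal/mol on the way from the gas phase into the SMD (solvation model based on density) continuum model of toluene, at B3LYP-D3(BJ)/def2-SVP, in electronic energy.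

Where does the step lead? The step has a reaction energy of -26.0 kcal/mol at ωB97M-V/def2-TZVP//B3LYP-D3(BJ)/def2-SVP in the gas phase, in electronic energy, between the minima at the two ends of the path. The path shows a reaction energy of -23.3 kcal/mol at B3LYP-D3(BJ)/def2-SVP in the gas phase, in electronic energy, between the minima at the two ends of the path.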